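Which bonds have to be made in `CC(=O)[N-:7][N+:3](C)=[CH2:4].Brc1ccc([C:5]#[CH:8])cc1>>CC(=O)[N:7]1[N:3](C)[CH2:4][CH:8]=[C:5]1c1ccc(Br)cc1`? Two form: C4-C8 and N7-C5. What has to be broken? No bond is drawn as breaking outright, yet C4-N3 drops to a single bond, and C8-C5, a triple bond on the left, is a double bond on the right. N3 bears the formal positive charge and N7 the formal negative one. N7 also carries the acetyl group, N3 a methyl group, and C5 the bromophenyl ring. In the product, N7, N3, C4, C8 and C5 make up a five-membered ring.

The step drawn here, read from left to right, is a 1,3-dipolar cycloaddition of an azomethine imine to an alkyne.

Drawing the bonds settles nothing about energy. What has to be known? How high does the saddle point lie, where does the product lie, and how far do those numbers differ from level to level? The saddle point and the minima on both sides were optimised at B3LYP-D3(BJ)/def2-SVP, and every other level here is a single point on those structures.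

What follows is electronic energy at B3LYP-D3(BJ)/def2-SVP in the gas phase, with each barrier counted from the separated molecules, wherever nothing else is named. For the climb to the saddle point, the calculation has a barrier of 5.5 kcal/mol at B3LYP-D3(BJ)/def2-SVP in the gas phase, in electronic energy, above the separated molecules. The product side comes with a -62.8 kcal/mol reaction energy at B3LYP-D3(BJ)/def2-SVP in the gas phase, in electronic energy, between the separate, relaxed molecules of the two sides.

A sceptic does not stop at one level. What does a level with another basis set say? The saddle point there has a barrier of 14.4 kcal/mol at B3LYP/6-31G(d)//B3LYP-D3(BJ)/def2-SVP in the gas phase, in electronic energy, above the separated molecules. Set against B3LYP-D3(BJ)/def2-SVP, B3LYP/6-31G(d)//B3LYP-D3(BJ)/def2-SVP raises the barrier, counted from the separated molecules, by 8.9 kcal/mol; both barriers are in electronic energy in the gas phase. For the product side, this level has a -53.7 kcal/mol reaction energy at B3LYP/6-31G(d)//B3LYP-D3(BJ)/def2-SVP in the gas phase, in electronic energy, between the separate, relaxed molecules of the two sides.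

And what of another functional on the basis set of the optimisation? The saddle point now stands at a barrier of 4.8 kcal/mol at PBE0-D3(BJ)/def2-SVP//B3LYP-D3(BJ)/def2-SVP in the gas phase, in electronic energy, above the separated molecules. Set against B3LYP-D3(BJ)/def2-SVP, PBE0-D3(BJ)/def2-SVP//B3LYP-D3(BJ)/def2-SVP moves the barrier, counted from the separated molecules, by 0.7 kcal/mol: the two values count as about the same; both barriers are in electronic energy in the gas phase. The product side comes with a -71.9 kcal/mol reaction energy at PBE0-D3(BJ)/def2-SVP//B3LYP-D3(BJ)/def2-SVP in the gas phase, in electronic energy, between the separate, relaxed molecules of the two sides.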